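`C[n:3]1[n:6][c:2](-c2ccc([N+](=O)[O-])cc2)[o:9][c:7]1=O`

We start with two bonds on the board, C2-O9 and N3-C7, in this drawing: `C[n:3]1[n:6][c:2](-c2ccc([N+](=O)[O-])cc2)[o:9][c:7]1=O>>C[N-:3][N+:6]#[C:2]c1ccc([N+](=O)[O-])cc1.O=[C:7]=[O:9]`. Both of them break, and no new bond is drawn between atoms that were unconnected. The ring on the left has five atoms. Cutting C2-O9 and N3-C7 takes that ring apart. C7 leaves with O9 and its exocyclic oxygen as carbon dioxide, and C7-O9 rises to a double bond. The other fragment keeps N3, N6 and C2 as a chain, with the methyl group on N3 and the nitrophenyl ring on C2. We see C2-N6 drawn there as a triple bond, with a positive charge on N6 and a negative charge on N3.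

The step drawn here, read from left to right, is a loss of carbon dioxide from a 1,3,4-oxadiazol-2(3H)-one to a nitrile imine.

How high is the saddle point between these two ends? From which starting point do we count it? What becomes of the number when we keep the geometries and change the level of theory, and what becomes of it when a continuum solvent comes in?

We need an energy now, so we fix our convention: barriers are counted from the reactant at its lowest located minimum; unless something else is named they are given in electronic energy, in the gas phase, at ωB97M-V/def2-TZVP//B3LYP-D3(BJ)/def2-SVP. For this step the calculation finds a barrier in electronic energy above the reactant at its lowest located minimum at ωB97M-V/def2-TZVP//B3LYP-D3(BJ)/def2-SVP in the gas phase that comes to 62.7 kcal/mol.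

We have one molecule falling apart here, so there is no pair of partners to count from. The minimum at the reactant end of the path is a starting point of its own, and from it we write down a barrier in electronic energy above the minimum at the reactant end of the path at ωB97M-V/def2-TZVP//B3LYP-D3(BJ)/def2-SVP in the gas phase that comes to 62.7 kcal/mol.

Now we hold the structures still and turn to the level of theory. In the calculation, on the geometries optimised at B3LYP-D3(BJ)/def2-SVP, the saddle point's and those of the minima on both sides, the barrier in electronic energy above the reactant at its lowest located minimum in the gas phase comes to 55.8 kcal/mol at B3LYP-D3(BJ)/def2-SVP, 53.1 kcal/mol at B3LYP-D3(BJ)/def2-TZVP, 61.4 kcal/mol at ωB97X-D/def2-TZVP and 62.7 kcal/mol at ωB97M-V/def2-TZVP. We can also set each level beside the one that produced the geometries. Taking the first of these, set against B3LYP-D3(BJ)/def2-SVP, B3LYP-D3(BJ)/def2-TZVP//B3LYP-D3(BJ)/def2-SVP lowers the barrier, counted from the reactant at its lowest located minimum, by 2.7 kcal/mol, both in electronic energy in the gas phase. Taking the second, set against B3LYP-D3(BJ)/def2-SVP, ωB97X-D/def2-TZVP//B3LYP-D3(BJ)/def2-SVP raises the barrier, counted from the reactant at its lowest located minimum, by 5.6 kcal/mol, both in electronic energy in the gas phase.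

Solvent comes last, with two continuum models for each of two solvents. We begin with the first solvent: going from the gas phase to a conductor-like polarizable continuum model of acetonitrile at B3LYP-D3(BJ)/def2-SVP, in electronic energy, lowers the barrier, counted from the reactant at its lowest located minimum, by 3.0 kcal/mol. Its second model is next: going from the gas phase to the SMD (solvation model based on density) continuum model of acetonitrile at B3LYP-D3(BJ)/def2-SVP, in electronic energy, lowers the barrier, counted from the reactant at its lowest located minimum, by 2.4 kcal/mol. We move on to the other solvent: going from the gas phase to a conductor-like polarizable continuum model of toluene at B3LYP-D3(BJ)/def2-SVP, in electronic energy, lowers the barrier, counted from the reactant at its lowest located minimum, by 1.5 kcal/mol. Its second model completes the board: going from the gas phase to the SMD (solvation model based on density) continuum model of toluene at B3LYP-D3(BJ)/def2-SVP, in electronic energy, lowers the barrier, counted from the reactant at its lowest located minimum, by 1.1 kcal/mol.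

Where does the step lead? The path shows a reaction energy in electronic energy between the minima at the two ends of the path at B3LYP-D3(BJ)/def2-SVP in the gas phase that comes to 42.3 kcal/mol. The path also shows a reaction energy in electronic energy between the minima at the two ends of the path at ωB97M-V/def2-TZVP//B3LYP-D3(BJ)/def2-SVP in the gas phase that comes to 48.9 kcal/mol.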